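The bonds to make and break can be read from the labels of `CN(C)C(=O)[CH2:8][CH2:7][N+:9](C)(C)[O-:5]>>CN(C)C(=O)[CH:8]=[CH2:7].C[N:9](C)[OH:5]`: H8-O5 has to be made, while H8-C8 and C7-N9 have to be broken.

As drawn, from left to right, this step is a Cope elimination.

The starting material, `CN(C)C(=O)[CH2:8][CH2:7][N+:9](C)(C)[O-:5]`, is a three-carbon amide chain with an amine oxide at its far end. At one end stands the dimethylamide group, whose carbonyl carbon is bonded to C8. C8 is a methylene carbon: it carries two hydrogens, and H8 is one of them. C8 is bonded to C7, a second methylene carbon, and C7 is bonded to N9. N9 also carries two methyl groups and O5, and it bears a formal positive charge. O5 is bonded to N9 alone and is drawn with a formal negative charge. The two formal charges stand on neighbouring atoms and cancel, leaving the molecule neutral overall. Along the drawn chain, the way from O5 to H8 runs through N9, C7 and C8.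

Both atoms of the new H8-O5 bond belong to this one molecule, with no outside partner in the drawing. The second hydrogen on C8 stays in place, as do the two hydrogens on C7, the two methyl groups on N9 and the whole dimethylamide group. Breaking C7-N9 splits the chain into two molecules. In the transition state of this step, the amide carbonyl group is s-cis to the forming C8-C7 double bond.

The new molecules are `[CH2:7]=[CH:8]C(=O)N(C)C`, where C8-C7 has risen to a double bond and C7 is a terminal methylene end, and `C[N:9](C)[OH:5]`, where N9 is a neutral nitrogen and O5 bears the former H8.

B3LYP-D3(BJ)/def2-SVP, gas phase, for energies, geometries and harmonic frequencies alike; in this class one molecule passes through the saddle point, and both barriers count from the reactant at its lowest located minimum.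

The energy that vibrations keep at absolute zero, the zero-point energy, differs between starting point and saddle point: that difference is added.

In electronic energy 11.7 kcal/mol, with zero-point energy 8.4 kcal/mol: this reaction's correction comes to -3.3 kcal/mol.

Over 63 counted reactions of the class: a median of -4.3 kcal/mol, -4.8 kcal/mol to -3.5 kcal/mol for four in five.

What to try on a further reaction of the class: take off 4.3 kcal/mol, allow a margin of 0.8 kcal/mol; at least four cases in five stayed inside that.

11.7 kcal/mol less 4.3 kcal/mol leaves 7.4 kcal/mol; computed: 8.4 kcal/mol; the gap, 1.0 kcal/mol, lies outside the margin.

How often such an estimate holds was counted on some computed cases of the class; for further cases it may hold less often.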